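Question: for the rearrangement `C/[CH:5]=[CH:7]/[CH2:1][O:4]/[CH:2]=[CH:6]/C1OCCO1>>C[C@H:5]([CH:7]=[CH2:1])[C@@H:6](C1OCCO1)[CH:2]=[O:4]`, how does the barrier differ from level to level when every level uses the same set of optimised structures?

Answer. In the reactant `C/[CH:5]=[CH:7]/[CH2:1][O:4]/[CH:2]=[CH:6]/C1OCCO1` the oxygen O4 links a three-atom arm and a two-atom arm. On one side stands the methylene C1, joined to the double bond C7-C5, and C5 carries a methyl group. On the other side stands the double bond between C2 and C6, with O4 on C2 and a five-membered ring holding two oxygen atoms on C6. In the product `C[C@H:5]([CH:7]=[CH2:1])[C@@H:6](C1OCCO1)[CH:2]=[O:4]` C5 and C6 are neighbours, C2 is the carbon of an aldehyde and C1 is a terminal methylene end. Reading one drawing against the other, C6-C5 forms and O4-C1 breaks. C2-O4 rises to a double bond, and so does C1-C7. C6-C2 drops to a single bond, and so does C7-C5. At the saddle point the reacting atoms form a ring of six atoms, in a boat shape.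

The saddle point and the minima on both sides were optimised at B3LYP-D3(BJ)/def2-SVP in the gas phase; each other level is a single point on those structures. As a convention, unless something else is named, an energy here is an electronic energy at B3LYP-D3(BJ)/def2-SVP in the gas phase, and a barrier is counted from the reactant at its lowest located minimum.

What does leaving the geometry's own level do to the barrier? Taking away the dispersion term comes to this: going from B3LYP-D3(BJ)/def2-SVP to B3LYP/def2-SVP//B3LYP-D3(BJ)/def2-SVP, in electronic energy in the gas phase, raises the barrier, counted from the reactant at its lowest located minimum, by 3.9 kcal/mol. With the other basis set, going from B3LYP-D3(BJ)/def2-SVP to B3LYP-D3(BJ)/6-31G(d)//B3LYP-D3(BJ)/def2-SVP, in electronic energy in the gas phase, lowers the barrier, counted from the reactant at its lowest located minimum, by 1.3 kcal/mol. Next the second functional, in its two basis sets: going from B3LYP-D3(BJ)/def2-SVP to M06-2X/6-31G(d)//B3LYP-D3(BJ)/def2-SVP, in electronic energy in the gas phase, raises the barrier, counted from the reactant at its lowest located minimum, by 9.4 kcal/mol. Likewise, going from B3LYP-D3(BJ)/def2-SVP to M06-2X/6-311+G(d,p)//B3LYP-D3(BJ)/def2-SVP, in electronic energy in the gas phase, raises the barrier, counted from the reactant at its lowest located minimum, by 7.6 kcal/mol. Finally, going from B3LYP-D3(BJ)/def2-SVP to ωB97M-V/def2-TZVP//B3LYP-D3(BJ)/def2-SVP, in electronic energy in the gas phase, raises the barrier, counted from the reactant at its lowest located minimum, by 6.6 kcal/mol.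

How high, then, is the barrier at each level? In the calculation, on the geometries optimised at B3LYP-D3(BJ)/def2-SVP, the saddle point's and those of the minima on both sides, the barrier in electronic energy above the reactant at its lowest located minimum in the gas phase comes to 30.0 kcal/mol at B3LYP-D3(BJ)/def2-SVP, 33.9 kcal/mol at B3LYP/def2-SVP, 28.7 kcal/mol at B3LYP-D3(BJ)/6-31G(d), 37.6 kcal/mol at M06-2X/6-311+G(d,p), 39.4 kcal/mol at M06-2X/6-31G(d) and 36.6 kcal/mol at ωB97M-V/def2-TZVP.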